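`CO[C:2]1=[CH:4][CH:3]=[CH:7][C@@H:8]1[SiH3:5]>>CO[C:2]1([SiH3:5])[CH:4]=[CH:3][CH:7]=[CH:8]1`

`COC(=O)O[C:2]1=[CH:4][CH:3]=[CH:7][C@H:8]1[SiH3:5]>>COC(=O)O[C:2]1([SiH3:5])[CH:4]=[CH:3][CH:7]=[CH:8]1`

One class holds both reactions shown: taken from left to right as drawn, either one is a [1,5]-sigmatropic shift of a silyl group around a cyclopentadiene ring.

Between the methoxy member and the methoxycarbonyloxy member one thing changes: the oxygen on C2 carries a methyl group in the methoxy member and a methoxycarbonyl group in the methoxycarbonyloxy member. The left-hand side of each reaction is a cyclopentadiene ring whose five carbons run C2, C4, C3, C7, C8 and back to C2. There, C8 is the one ring carbon outside the double bonds, and it carries a hydrogen and the silyl group, whose silicon is Si5. The right-hand side is an isomer with the same ring atoms, in which C2 is the carbon outside the double bonds and carries both the silyl group and the oxygen of the changed group. The right-hand side has the Si5-C2 bond, and the Si5-C8 bond is gone. C8-C7 and C4-C3 each rise to a double bond, while C2-C4 and C3-C7 each drop to a single bond. On the left-hand side, the changed group sits on C2, next to the silyl-bearing C8. On the right-hand side, it sits on C2 beside silicon, on the same carbon. On both sides, its oxygen is bonded directly to an atom whose bonds change.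

Neither the kind of energy nor the medium changes: each number is an electronic reaction energy in the gas phase; reaction energies are ranked with their signs, the more negative being the lower, and not ranked at 1.0 kcal/mol or less apart; the structures of reactants and products were optimised once, at B3LYP-D3(BJ)/def2-SVP, and both levels use them; right-hand side less left-hand side, taken between the reactant and the product, each at its lowest located minimum: that is either member's reaction energy.

At B3LYP-D3(BJ)/def2-SVP, 14.8 kcal/mol is computed as the reaction energy of the methoxy member, 8.2 kcal/mol as that of the methoxycarbonyloxy member; the methoxycarbonyloxy member's reaction energy is the lower of the two, by 6.6 kcal/mol.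

At B3LYP-D3(BJ)/def2-TZVP the reaction energy of the methoxy member is 14.1 kcal/mol and that of the methoxycarbonyloxy member 7.7 kcal/mol: a difference of 6.4 kcal/mol, and the methoxycarbonyloxy member lies lower.

Subtracting the methoxy member's reaction energy from the methoxycarbonyloxy member's gives the energy of a formal exchange: the methoxycarbonyloxy member's reaction forwards, the methoxy member's backwards.

The methoxy member's reaction energy shifts by -0.7 kcal/mol between B3LYP-D3(BJ)/def2-SVP and B3LYP-D3(BJ)/def2-TZVP; the methoxycarbonyloxy member's shifts by -0.5 kcal/mol; that takes the difference from -6.6 kcal/mol to -6.4 kcal/mol: a change of 0.2 kcal/mol.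

The count for this class covers 132 pairs built from 107 reactions: signs aside, the median is 0.4 kcal/mol for a reaction energy's shift and 0.4 kcal/mol for a difference's change, and 0.8 kcal/mol bounds the change in eight pairs out of ten; 112 pairs can be ranked at B3LYP-D3(BJ)/def2-SVP, and at B3LYP-D3(BJ)/def2-TZVP the ranking is unchanged in 101, reversed in none and lost, as too close, in 11; this pair is part of that count.

For one more pair from the class, estimate the difference at B3LYP-D3(BJ)/def2-TZVP by the one at B3LYP-D3(BJ)/def2-SVP; eight times out of ten the two lie within 0.8 kcal/mol; the lower member stays the lower in 101 of 112 pairs that can be ranked; for a single reaction energy the median shift, 0.4 kcal/mol, is not above the 0.4 kcal/mol by which a difference changes; the accuracy of either level is not what these counts test.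

Carried over unchanged, this pair's difference would be off by 0.2 kcal/mol, within the 0.8 kcal/mol allowed; and the methoxycarbonyloxy member keeps the lower reaction energy from B3LYP-D3(BJ)/def2-SVP to B3LYP-D3(BJ)/def2-TZVP.

How often such an estimate holds was counted on some computed cases of the class; for further cases it may hold less often.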